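`C[N:8]([CH2:9][CH:5]=[CH2:3])[C:4](c1ccc(C#N)cc1)=[CH2:6]`

Study notes, for later me. Groups on the reacting atoms come up front. N8 carries a methyl group and two carbon chains. One is the allyl chain: C9 is a methylene on N8, C5 is the next carbon, and C5 is double-bonded to the methylene end C3. The other is a vinyl unit: C4 is bonded to N8, holds a benzene ring with a cyano group opposite the point of attachment, and is double-bonded to the methylene end C6. The step as drawn: `C[N:8]([CH2:9][CH:5]=[CH2:3])[C:4](c1ccc(C#N)cc1)=[CH2:6]>>C/[N:8]=[C:4](/c1ccc(C#N)cc1)[CH2:6][CH2:3][CH:5]=[CH2:9]`.

As drawn, from left to right, this step is a Claisen-type [3,3]-sigmatropic rearrangement of an allyl vinyl or allyl aryl ether, sulfide or amine.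

Following the labels, the chain C6, C4, N8, C9, C5, C3 links the two methylene ends through four atoms between them. Those two ends are the carbons that get joined: C6-C3 forms. N8-C9 breaks. C4-N8 rises to a double bond and C6-C4 drops to a single bond; C9-C5 rises to a double bond and C5-C3 drops to a single bond. So the drawn product has N8 double-bonded to C4, with its methyl group still on it, and C6 now carries a chain of C3, C5 and C9 with a double bond between C5 and C9. The benzene ring and the cyano group change no bond as drawn. At the transition state the reacting atoms form a ring of six atoms, in a chair.

Ground rules for the numbers: here the level is B3LYP-D3(BJ)/def2-SVP in the gas phase, energies are told in electronic energy and a barrier is measured from the minimum at the reactant end of the path, save where something else is named. Also, the charges are IAO charges and the bond orders are of Wiberg's kind, in the IAO basis.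

Where does the transition state lie? 50% of the stretch of the path in which the bonds change lies before the transition state. The two bonds to watch are C6-C3 and N8-C9. The point at 50% of the stretch of the path in which the bonds change has an electronic energy at B3LYP-D3(BJ)/def2-SVP in the gas phase of 32.2 kcal/mol above the minimum at the reactant end of the path, with 2.11 Å for C6-C3 (bond order 0.46), 1.94 Å for N8-C9 (0.50).

How high is the climb? The calculation arrives at a barrier that comes to 32.2 kcal/mol above the minimum at the reactant end of the path, in electronic energy at B3LYP-D3(BJ)/def2-SVP in the gas phase. Right beside it stands a barrier that comes to 36.8 kcal/mol above the minimum at the reactant end of the path, in electronic energy at ωB97M-V/def2-TZVP//B3LYP-D3(BJ)/def2-SVP in the gas phase.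

How far have the changing bonds got at the transition state? At the transition state the two forming and breaking bonds stand, on average, at 48% of their change in bond order; under 40% counts as early and over 60% as late, so it is central; the per cent of the stretch measures something else, the place on the way. The path runs in one stage.

Further along the path, the same atoms again: C6 and C3, N8 and C9. The point at 98% of the stretch of the path in which the bonds change has an electronic energy at B3LYP-D3(BJ)/def2-SVP in the gas phase of 7.7 kcal/mol above the minimum at the reactant end of the path, with 1.61 Å for C6-C3 (bond order 0.93), 2.45 Å for N8-C9 (0.06). The path goes on beyond the point at 98% of that stretch: the energy there is still 14.2 kcal/mol above the minimum at the product end of the path. The step as a whole comes out with a reaction energy that comes to -6.5 kcal/mol between the minima at the two ends of the path, in electronic energy at B3LYP-D3(BJ)/def2-SVP in the gas phase.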